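The drawn change `N#C[C-:3]([N+:4](C1CC1)=[CH2:8])[C:6](C(F)F)=[O:2]>>N#C[C:3]1=[C:6](C(F)F)[O:2][CH2:8][N:4]1C1CC1` makes C8-O2 and breaks no bond outright. As drawn, from left to right, this step is a ring closure of an acyl azomethine ylide to a 4-oxazoline. In the drawn product, N4-C8 drops to a single bond, C6-O2 drops to a single bond, and C3-C6 rises to a double bond. C3 bears the cyano group and the formal negative charge. N4 bears the cyclopropyl ring and the formal positive charge, and C6 bears the difluoromethyl group. The chain C8, N4, C3, C6, O2 has a methylene end and an oxygen end, so joining these two ends closes a ring. The drawn product has a five-membered ring.

How long is the new bond at the saddle point, and how much of its change has been made there? The optimised structures have C8-O2 at 1.98 Å at the transition state and C8-O2 at 1.45 Å at the product end of the path. For the progress of the bonds, bond orders are Wiberg bond orders in the IAO basis and charges are IAO charges, at B3LYP-D3(BJ)/def2-SVP. C8-O2 has made 36% of its change in bond order at the transition state. Do the bonds of the chain keep pace with it? The saddle point has C3-C6 with a bond order of 1.40, N4-C8 with a bond order of 1.42 and C6-O2 with a bond order of 1.42. This is an early transition state, and the path has a single stage.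

Which charge does each end of the new bond carry along the way? The methylene end has C8 with a charge of -0.17 e at the reactant end of the path beside C8 with a charge of 0.00 e at the transition state. The oxygen end has O2 with a charge of -0.46 e at the reactant end of the path beside O2 with a charge of -0.42 e at the transition state.

How high is the climb to this saddle point? For the energies, unless something else is named, barriers are counted from the minimum at the reactant end of the path and given in free energy (low modes after Grimme, 1 atm), in the gas phase, at ωB97M-V/def2-TZVP//B3LYP-D3(BJ)/def2-SVP. In the calculation, keeping the structures of the saddle point and of the minima on both sides as B3LYP-D3(BJ)/def2-SVP gave them, the barrier in free energy (low modes after Grimme, 1 atm) above the minimum at the reactant end of the path in the gas phase is 5.9 kcal/mol at B3LYP-D3(BJ)/def2-SVP, 6.5 kcal/mol at M06-2X/6-31G(d), 4.8 kcal/mol at PBE0-D3(BJ)/def2-TZVP, 4.5 kcal/mol at ωB97X-D/def2-SVP and 4.2 kcal/mol at ωB97M-V/def2-TZVP. What does a continuum medium do to the climb? At B3LYP-D3(BJ)/def2-SVP, in electronic energy, a conductor-like polarizable continuum model of acetonitrile in place of the gas phase raises the barrier, counted from the reactant at its lowest located minimum, by 1.6 kcal/mol. Where does the step end? The calculation places it at a reaction energy of -10.5 kcal/mol at ωB97M-V/def2-TZVP//B3LYP-D3(BJ)/def2-SVP in the gas phase, in free energy (low modes after Grimme, 1 atm), between the minima at the two ends of the path.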